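The reactant `[n:4]1[n:9][cH:8][o:3][cH:2]1` is a five-membered ring. O3 sits between two ring carbons, C2 and C8, each of which bears one hydrogen. On the other side of each carbon stands a nitrogen, N4 next to C2 and N9 next to C8, and the two nitrogens are bonded to each other. There are no substituents beyond the two hydrogens.

Which bonds must change? The product `[N-:4]([N+:9]#[CH:8])[CH:2]=[O:3]` is an open chain. O3-C8 breaks, and no new bond takes its place. In the drawn product C8 has a triple bond to N9, which carries a formal positive charge, N4 carries a formal negative charge, and O3 and C2 make up a formyl group on N4.

What would one expect from the drawings alone? The forecaster reasoned that the closed ring enjoys a stabilisation which the transition state must give up. It reasoned further that the open dipole would be a high-energy species, and that the formyl group on N4 could offset this only in part. With nothing new being bonded to pay for the cleavage, the forecaster expected a very high barrier. It also expected a carbon-oxygen separation at the saddle point clearly stretched beyond its reactant length.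

The data set of Grambow, Pattanaik and Green gives the saddle point and the energies at ωB97X-D3/def2-TZVP: electronic energies in the gas phase, each side as the set optimised it. Ours, at B3LYP-D3(BJ)/def2-SVP on the set's geometries, are the bond orders (Wiberg, IAO basis), the IAO charges and any energy named at that level. The set checked that the motion of the imaginary mode fits the bonds that change, and it reports no path followed down from the saddle point.

How long is the breaking bond? The optimised structures have O3-C8 at 1.35 Å in the reactant and O3-C8 at 2.31 Å at the transition state. On this distance, the forecast of 2.00 Å for O3-C8 is 0.31 Å shorter than the calculated value.

How much of the bond is left there? The bond-order analysis finds an O3-C8 bond order of 0.23, and O3-C8 has made 83% of its change in bond order. The neighbours in the five-atom ring of reacting atoms show an N9-C8 bond order of 2.35 and an O3-C2 bond order of 1.68. Between C2 and N4 the analysis finds a C2-N4 bond order of 1.25.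

Where does the charge sit on the two atoms that part? O3 carries a charge of -0.25 e on O3 in the reactant and a charge of -0.43 e on O3 at the transition state. C8 carries a charge of 0.15 e on C8 in the reactant and a charge of 0.01 e on C8 at the transition state.

Which side does the saddle point look like? The saddle point is late. Its vibrational analysis shows a single imaginary frequency of 325i cm-1.

How high is the climb? The calculation gives a 48.9 kcal/mol barrier above the reactant. The blind forecast of 55.0 kcal/mol for the barrier lies 6.1 kcal/mol over the calculated value.

How do the two sides compare? Ring and open chain are separated by a reaction energy of 40.6 kcal/mol. For the way back to the ring there remains an 8.2 kcal/mol reverse barrier above the product.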